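`[H]/N=C/[C:2](=C)/[CH:7]=[N:1]/O`

Bonds to make and break: C2-N1 forms, C2-C7 breaks, in `[H]/N=C/[C:2](=C)/[CH:7]=[N:1]/O>>[H]/N=C/[C:2](=C)/[N+:1](O)=[C-:7]/[H]`. A class here gathers steps in which the same bonds change; in this step a carbon-nitrogen bond forms and a carbon-carbon bond breaks; its fellow members are steps that start from one molecule, from two public data sets, recomputed here. Of a structure only the changing bonds, and which of them have an atom in common, decide on membership; 10 non-hydrogen atoms is the largest member's size.

The reactant is an open-chain molecule with two carbon-nitrogen double bonds and one carbon-carbon double bond, and it carries no formal charge. Its centre is C2, a carbon with three neighbours: a terminal methylene group joined by a double bond, the carbon of an imine group whose nitrogen carries a hydrogen, and C7. C7 is the carbon of an oxime group: it holds one hydrogen and a double bond to N1. N1 has two neighbours, C7 and the oxygen of the hydroxyl group. The atoms C2, C7 and N1 make a chain with C7 in the middle. In the product that chain has N1 in the middle. C2-N1 is the new bond, and N1 now bears C2, the hydroxyl group and the double bond to C7, with a formal positive charge. C7 now bears one hydrogen and its double bond to N1, with a formal negative charge.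

The two barriers told here count from the minimum at the reactant end of the path; in this class one molecule passes through the saddle point; all at B3LYP-D3(BJ)/def2-SVP in the gas phase, the geometries and harmonic frequencies too. Zero-point energy is what a molecule's vibrations keep at absolute zero; a barrier takes in its change from starting point to saddle point. For this step the calculation gives 92.0 kcal/mol in electronic energy and 88.7 kcal/mol with zero-point energy: its correction is -3.3 kcal/mol. Four in five of 250 counted steps of the class show a correction from -3.1 kcal/mol to -1.7 kcal/mol, median -2.1 kcal/mol; this step's correction lies under that range. To estimate a further step of this class, take 2.1 kcal/mol off its electronic barrier and expect to be within 1.0 kcal/mol, as for at least four in five counted steps. What the median correction gives here, 89.9 kcal/mol, misses the computed 88.7 kcal/mol by 1.2 kcal/mol: outside the margin.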